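Bonds first, and this is the step that changes them: `[CoH:3]<-1(<-[C-]#[O+])(<-[C-]#[O+])(<-[C-:4]#[O+])<-[CH2:5]=[CH:1]1CN1C(=O)[C@H]([C@H](O)c2ccc3OCCOc3c2)CCC1>>[Co:3](<-[C-:4]#[O+])(<-[C-]#[O+])(<-[C-]#[O+])[CH2:5][CH2:1]CN1C(=O)[C@H]([C@H](O)c2ccc3c(OCCO3)c2)CCC1`. C1-H3 forms while Co3-H3 and Co3-C1 turn into an agostic contact. The drawing shows an insertion of an alkene into a cobalt-hydrogen bond that gives the linear alkyl. On the metal sit the hydrogen H3 and the alkene C1-C5, held side-on, and a methylene on C1 leads to the nitrogen of a lactam ring that bears a benzodioxane alcohol. At the start Co3 bears three carbon monoxide ligands. The atoms that move are H3, which travels from cobalt to C1, and C5, which ends up as the carbon of the alkyl on cobalt. OrbMol v2 (a neural network potential) gave the structures and energies; OrbMol v2 imitates ωB97M-V/def2-TZVPD, and a small network trained at that level on like steps corrected geometries and energies alike.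

The drawing leaves some things open. Does the alkene have to turn before H3 can reach it? At the start the alkene is already lined up with the bond from Co3 to H3. Where does the labelled carbonyl C4 stand relative to H3 before and after? At the start C4 stands opposite H3 on Co3, and at the end it stands beside H3. Does cobalt let go of H3 and C1 once the alkyl has formed? Though it is not drawn, at the end H3 and C1 are still held by Co3, an agostic contact. Which spin state applies? The complex was treated as a singlet throughout.

Now the shape. What happens to the alkene itself? In the reactant form C1-C5 is 1.36 Å, at the saddle point 1.40 Å, in the product form 1.50 Å. How far has H3 travelled at the saddle point, and has it left cobalt there? At the saddle point C1-H3 is 1.62 Å, in the product form 1.17 Å, and Co3-H3 is 1.48 Å in the reactant form, 1.49 Å in the transition structure and 1.75 Å in the product form. Does C1 stay on the metal throughout? In the reactant form Co3-C1 is 2.22 Å, at the saddle point 2.13 Å, in the product form 2.22 Å. Does C5 tighten onto cobalt? At the saddle point Co3-C5 is 2.08 Å, in the product form 1.96 Å. How do the atoms sit around the moving hydrogen? The angle C5-Co3-H3 measures 88° at the transition state, and the angle Co3-H3-C1 is 86° at the saddle point.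

Then the energies. Barriers are counted from the starting minimum, as gas-phase electronic energy. The step passes over a saddle point 2.2 kcal/mol above the start. A single starting conformer stands behind the barrier. Counted from the start, the final form is 6.5 kcal/mol lower. The product form then faces a barrier that comes to 8.7 kcal/mol for the way back. One barrier of the step, forward or back, lies near the method's error. Zero-point energy is left out of the electronic energies, while a hydrogen moves in this step.

A last word for your notes before you plan around this step. One arrangement of the ligands was computed. No other reactive group of the molecule was tried. Only this step of the cycle was computed.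

Which carbon ends on cobalt was set by the drawing and not found by the calculation.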